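Start with what is drawn, and ask what can be read from it: `ClC1=NNN(c2ccccc2)[C@@H]1C[OH:1].Cn1cc[n+:6]([C:8](C)=O)c1.CC(=O)[O-:7]>>C[C:8](=O)[O:1]C[C@@H]1C(Cl)=NNN1c1ccccc1.CC(=O)[OH:7].Cn1cc[n:6]c1`. The substrate carries a hydroxyl group on a methylene group, and that methylene group hangs on a five-membered ring with three nitrogens in a row, a chlorine and a phenyl group. In the acetyl methylimidazolium the ring bears the positive charge, and the acetyl carbon C8 is bonded to the ring nitrogen N6. The acetate bears the negative charge, and O7 is one of its oxygens. On the right, C8 is bonded to O1 in an ester, the former H1 sits on O7, and N6 belongs to a neutral methylimidazole. Reading across the arrow, O1-C8 forms, H1-O7 forms, C8-N6 breaks and O1-H1 breaks. The change drawn is an acyl transfer from an acyl imidazolium ion to an alcohol, with a carboxylate taking the proton.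

The drawing leaves two things open. How large is the barrier, and where does H1 stand at the transition state? The forecaster was shown the drawings, the bonds that change, the method and the questions, but no number.

The forecaster expected the reactants to lie as a tightly bound ion pair in the gas phase. It reasoned that part of that electrostatic stabilisation would have to be given up as charge moved. Against this, the forecaster argued that the cationic ring should make C8 an exceptionally strong electrophile. It expected the acetate to be in position to accept the proton. It also expected the neutral products to make the step strongly downhill. The forecaster inferred a figure for the barrier from that balance.

For the proton, the forecaster reasoned that O1 would become a good nucleophile only once much of the proton had moved to O7. It expected the acidity of O1 to rise sharply as O1 bonded to C8. It guessed that H1 would stand slightly past the midpoint and closer to O7.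

What stands behind the numbers that can test this? Behind structures and energies stands OrbMol v2 (a neural network potential). The potential was fitted to ωB97M-V with def2-TZVPD. A small network taught on like steps at the potential's target DFT level adjusted the electronic energies and left the geometries unchanged. Gas-phase electronic energy is meant, measured from the minimum at the start of the path; at the start of the path the molecules form one complex.

How high is the climb? The calculation shows an activation barrier of 4.7 kcal/mol. The blind forecast of 13.0 kcal/mol for the barrier turned out 8.3 kcal/mol too high. The start is one located arrangement of the partners, in one conformer, which need not be the lowest.

What of the energy of the step as a whole? Here the answer is a reaction energy of -18.4 kcal/mol from the first minimum to the last, with the products together as one complex.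

A barrier alone says nothing of the structure at the saddle point, and that needs a measure of bonding as well as distances. GFN2-xTB gave the bond orders, of Wiberg's kind.

Take the carbon. For the incoming oxygen the geometries show O1-C8 of length 1.37 Å at the end of the path and O1-C8 measuring 2.01 Å at the saddle, and the saddle point has an O1-C8 bond order of 0.28. For the ring nitrogen they show C8-N6 of length 1.45 Å at the path's reactant end and C8-N6 measuring 1.50 Å at the saddle point, beside a C8-N6 bond order of 0.85.

That leaves the hydrogen, and the sceptic's question is how strongly each oxygen grips it. The saddle point carries an O1-H1 bond order of 0.39 and an H1-O7 bond order of 0.44.

Distances to each oxygen are the last thing to check. On the side of O1 the geometries show O1-H1 of length 1.00 Å at the path's reactant end and O1-H1 measuring 1.21 Å in the transition structure. The guess of 1.27 Å for O1-H1 lay 0.06 Å too long.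

On the side of O7 they show H1-O7 measuring 0.98 Å at the product end and H1-O7 measuring 1.20 Å in the transition state. The guess of 1.15 Å for H1-O7 turned out 0.05 Å too short. Zero-point energy is left out of the electronic energies, while a hydrogen moves in this step. The path ends with the imidazole off the carbon, and a shallow adduct in between cannot be ruled out at the reference level.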